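The forecaster saw the structures, the bonds that change, the level and the medium; it saw no number of the calculation. The step as drawn is `CC(=O)OC[C:2]1=[C:6](C#N)[C@@H:4]2O[C@H:7]1[CH:3]=[CH:1]2>>CC(=O)OC[C:2]#[C:6]C#N.o1[cH:4][cH:1][cH:3][cH:7]1`. The step drawn here, read from left to right, is a retro-Diels-Alder loss of an alkyne from a 7-oxanorbornadiene to a furan.

The structures can be read directly. The reactant `CC(=O)OC[C:2]1=[C:6](C#N)[C@H:4]2[CH:1]=[CH:3][C@@H:7]1O2` is a bicycle of six ring carbons with an oxygen bridge between C4 and C7. That bridge divides the carbon ring into two five-membered rings, and both of them contain the oxygen. C4 and C7 are the bridgeheads, and each carries one hydrogen. On one side they are linked through C1 and C3, which share a double bond and carry one hydrogen each. On the other side they are linked through the double bond between C2 and C6, which carries the substituents. C6 is bonded to C4 and bears the cyano group. C2 is bonded to C7 and bears the acetoxymethyl group, the ester side of the molecule.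

Two bonds break, C4-C6 and C7-C2. The five-membered ring that holds C1 and C3 leaves as the furan `[cH:3]1[cH:1][cH:4]o[cH:7]1`, while C2 and C6 leave as the alkyne `CC(=O)OC[C:2]#[C:6]C#N`. In the drawn structures, C4-C1 and C3-C7 each rise to a double bond, C1-C3 drops to a single bond, and C2-C6 rises to a triple bond.

The forecaster reasoned that regaining the furan ring would help to drive the step. The forecaster thought that conjugation with the cyano group would stabilise the departing alkyne. The forecaster concluded that the barrier should lie in the range of a cycloreversion.

The two breaking bonds were expected to differ. The forecaster argued that C6 would gain from conjugation with the cyano group as its sp character developed. The forecaster reasoned that the forward cycloaddition would bond a diene end to C2 first. Read backward, C4-C6 should be the more advanced and longer bond at the transition state, and C7-C2 should remain somewhat shorter. The forecaster assumed that the acetoxymethyl group on C2 would perturb the bonds only weakly. The gap between the two lengths should therefore be small.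

The forecaster judged that both bonds would be stretched beyond a single bond yet remain short of full separation. The forecaster concluded that the transition state should stand central between reactant and products.

The height of the climb is the first question for the calculation. What follows is electronic energy at ωB97M-V/def2-TZVP on geometries from B3LYP-D3(BJ)/def2-SVP in the gas phase wherever nothing else is named, with each barrier counted from the minimum at the reactant end of the path. The step as a whole carries a reaction energy of 16.9 kcal/mol in electronic energy between the minima at the two ends of the path at ωB97M-V/def2-TZVP//B3LYP-D3(BJ)/def2-SVP in the gas phase. For the climb itself, on the geometries optimised at B3LYP-D3(BJ)/def2-SVP, the saddle point's and those of the minima on both sides, the barrier in electronic energy above the minimum at the reactant end of the path in the gas phase comes to 32.8 kcal/mol at B3LYP-D3(BJ)/def2-SVP, 32.4 kcal/mol at B3LYP/6-31G(d), 31.3 kcal/mol at B3LYP-D3(BJ)/def2-TZVP, 36.8 kcal/mol at M06-2X/def2-TZVP and 41.1 kcal/mol at ωB97M-V/def2-TZVP. The blind forecast of 30.0 kcal/mol for the barrier in electronic energy above the minimum at the reactant end of the path at ωB97M-V/def2-TZVP//B3LYP-D3(BJ)/def2-SVP in the gas phase lies 11.1 kcal/mol under the calculated value.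

Continuum media are the next question. Going from the gas phase to the SMD (solvation model based on density) continuum model of acetonitrile at B3LYP-D3(BJ)/def2-SVP, in electronic energy, moves the barrier, counted from the reactant at its lowest located minimum, by 0.4 kcal/mol, which counts as about the same. Going from the gas phase to the SMD (solvation model based on density) continuum model of toluene at B3LYP-D3(BJ)/def2-SVP, in electronic energy, moves the barrier, counted from the reactant at its lowest located minimum, by 0.4 kcal/mol, which counts as about the same.

Attention now moves to the geometry of the two breaking bonds. The optimised bicycle has a C4-C6 distance of 1.57 Å at the reactant end of the path and a C7-C2 distance of 1.55 Å. The saddle point has a C4-C6 distance of 2.42 Å at the transition state. The forecast of 2.25 Å for C4-C6 is 0.17 Å shorter than the calculated value. The bond on the acetoxymethyl side stands at a C7-C2 distance of 1.95 Å. The forecast of 2.10 Å for C7-C2 is 0.15 Å longer than the calculated value and counts as a hit. The gap between the lengths of the two breaking bonds, however, is wider than the forecaster expected.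

Lengths alone leave open how much bonding remains. By bond order is meant the Wiberg bond order in the IAO basis, by charge the IAO charge, at B3LYP-D3(BJ)/def2-SVP. The bond order of C7-C2 at the transition state, 0.49, is larger than that of C4-C6, 0.26. Around the emerging furan ring, the saddle point has a C4-C1 bond order of 1.36 at the transition state, a C3-C7 bond order of 1.25 and a C1-C3 bond order of 1.53. The pair of carbons in the departing alkyne has a C2-C6 bond order of 2.20.

The same two carbons can also be followed by charge. The calculation assigns C2 with a charge of 0.04 e at the reactant end of the path and C2 with a charge of -0.02 e at the transition state. Its partner appears as C6 with a charge of -0.08 e at the reactant end of the path and C6 with a charge of -0.13 e at the transition state.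

What remains is the shape of the path and the position of the saddle point along it. The path runs in one stage. C4-C6 has made 72% of its change in bond order at the transition state, and C7-C2 has made 49% of its change in bond order. At the transition state, C7-C2 is less advanced than C4-C6. On average the two breaking bonds stand at 61% of their change in bond order at the transition state, and the saddle point has a synchronicity of 0.80 at the transition state. The blind forecast that the transition state would be central does not hold: this is a late transition state.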